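`O[C:7](O)([OH:8])[CH2:1][CH:3]=[CH2:4]`

We put the pen on C7-C1, the bond that breaks in the opening step. Here is the molecule, `C=CCC(O)(O)O`, and with labels `O[C:7](O)([OH:8])[CH2:1][CH:3]=[CH2:4]`. C7 is the carbon that bears three hydroxyl groups; one of these is O8 with H8 on it. C1 is the methylene group bonded to C7, C3 is the alkene carbon next to C1, and C4 is the terminal methylene carbon of the double bond. Let us count round: H8, O8, C7, C1, C3, C4. That is a string of six atoms, with a hydrogen at one tip and an alkene carbon at the other. What does the opening step do with this string? In step 1 C4-H8 forms and O8-H8 and C7-C1 break. At the saddle point the reacting atoms form a ring of six atoms.

The product side is two molecules, `O=C(O)O` and `C=CC`, with labels `O[C:7](O)=[O:8]` and `[CH3:4][CH:3]=[CH2:1]`. We read them as carbonic acid and propene. In the carbonic acid C7 keeps two hydroxyl groups, and C7-O8 rises to a double bond. In the propene C1-C3 rises to a double bond and C3-C4 drops to a single bond. C4, a methylene carbon in the reactant, is a methyl carbon in the product and holds the former H8. C1, a saturated methylene group in the reactant, is the alkene terminus in the product. The double bond has changed places within the three-carbon unit.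

How far has each of these six bonds come at the saddle point? We need a convention to talk about that: by bond order is meant the Wiberg bond order in the IAO basis, by charge the IAO charge, at B3LYP-D3(BJ)/def2-SVP on the data set's geometries. The geometry has lengths of 1.34 Å for C4-H8 and 1.31 Å for O8-H8 and 1.95 Å for C7-C1 at the saddle point of step 1. The bond that forms comes out as C4-H8 with a bond order of 0.46, the two that break as O8-H8 with a bond order of 0.38 and C7-C1 with a bond order of 0.49. Around the rest of the ring we find C7-O8 with a bond order of 1.35, C1-C3 with a bond order of 1.39 and C3-C4 with a bond order of 1.37. For the hydrogen and its two neighbours the calculation gives H8 with a charge of 0.27 e, O8 with a charge of -0.50 e and C4 with a charge of -0.42 e. At the two atoms of the carbon-carbon bond that breaks we have C7 with a charge of 0.60 e and C1 with a charge of -0.33 e. What lies between these three pictures? We have nothing on that, and we leave the question on the board.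

Now we want to carry our labels over to a further entry, so a word on what that means. An atom keeps its label through the whole chain. Among like atoms of a molecule, which one carries a label on is our convention, no finding.

The second step has carbonic acid and propene as its reactant side. Two double bonds are on the board: the one from C7 to O8 and the one from C1 to C3. In step 2 C3-C7 and C1-O8 form. At the saddle point the reacting atoms form a ring of four atoms. The product is `C[C@@H]1COC1(O)O`, with labels `O[C:7]1(O)[O:8][CH2:1][C@H:3]1[CH3:4]`. It is one molecule, and it holds a ring of four members, three carbons and one oxygen. Going round that ring we meet C7, O8, C1 and C3. C7 bears two hydroxyl groups and is bonded to O8 and C3. C3 bears the methyl group C4 and is drawn as a stereocentre. C1 is a ring methylene group between O8 and C3. C3-C1 drops to a single bond and C7-O8 drops to a single bond. We note which atom pairs with which: the carbonyl carbon C7 joins the substituted alkene carbon C3, and the carbonyl oxygen O8 joins the terminal carbon C1.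

How far have the two new bonds come at this saddle point? The optimised structure has lengths of 1.95 Å for C3-C7 and 1.99 Å for C1-O8 at the saddle point of step 2. In bond orders we see C3-C7 with a bond order of 0.43 and C1-O8 with a bond order of 0.33. For the other two sides of the ring we find C3-C1 with a bond order of 1.28 and C7-O8 with a bond order of 1.20. On the alkene carbons we read C3 with a charge of -0.26 e and C1 with a charge of -0.04 e. On the carbonyl pair we read O8 with a charge of -0.63 e and C7 with a charge of 0.67 e.

From the first structure to the last, by the labels: C4-H8, C3-C7 and C1-O8 are there at the end and were not at the start; O8-H8 and C7-C1 were there at the start and are not at the end.

Now the energies. What is given here are electronic energies, without zero-point or thermal corrections, at B3LYP-D3/TZVP in the gas phase, and a barrier counts from the side before its step, each molecule optimised on its own. The RGD1 data set reports no path followed from any of these saddle points at a DFT level: it tied each to its reaction by a trained classifier; the energies, at B3LYP-D3/TZVP, are the set's; the bond orders and charges, at B3LYP-D3(BJ)/def2-SVP on its geometries, are ours. The numbers do not say that a molecule would take this road: the data set holds each step as an entry of its own, and the joining is ours: one entry's product side is the next entry's reactant side, and its energies in the two entries agree within 0.05 kcal/mol. The profile in kcal/mol, heights counted from the starting molecule: step 1, a barrier of 37.3 to a saddle point at 37.3, products at 1.9; step 2, a barrier of 51.9 to a saddle point at 53.8, product at 5.7. Two measures stand side by side: the largest barrier is step 2's, 51.9 kcal/mol; the largest rise, 53.8 kcal/mol, runs from the starting molecule to step 2's saddle point; both end at that saddle point: judged by electronic energy, no step of this chain is called the slowest. Standing at carbonic acid plus propene, we look both ways: from the products of step 1 the way back is lower than the way on: 35.4 kcal/mol back over step 1's saddle point, 51.9 kcal/mol on over step 2's. For the chain as a whole, from the starting molecule to the saddle point of step 2 this chain rises by 53.8 kcal/mol: the largest rise from any of its points to a later saddle point. The bookkeeping for that point: the saddle point of step 2 lies 53.8 kcal/mol above the starting molecule: the products of step 1 lie 1.9 kcal/mol above the starting molecule, and step 2's barrier of 51.9 kcal/mol comes on top of that. We mark the top on the board: the highest point of this chain is the saddle point of step 2, 53.8 kcal/mol above the starting molecule. And for the last structure: this chain ends 5.7 kcal/mol above the starting molecule.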